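`CC(=O)[CH:6]=[N+:7]=[N-:4].c1cc([C:8]#[CH:5])co1`

Five atoms make up the ring in which the bonds change: C6, N7 and N4 of the diazo compound, C8 and C5 of the alkyne. The reaction as drawn is `CC(=O)[CH:6]=[N+:7]=[N-:4].c1cc([C:8]#[CH:5])co1>>CC(=O)[C@@H:6]1[N:7]=[N:4][CH:5]=[C:8]1c1ccoc1`. As drawn, from left to right, this step is a 1,3-dipolar cycloaddition of a diazo compound to an alkyne. The diazo compound `CC(=O)[CH:6]=[N+:7]=[N-:4]` carries an acetyl group and one hydrogen on C6; N7 is its central nitrogen, with a formal positive charge, and N4 its terminal nitrogen, with a formal negative charge. The alkyne `[CH:5]#[C:8]c1ccoc1` has a furan ring on C8 and one hydrogen on C5. In the drawn product `CC(=O)[C@@H:6]1[N:7]=[N:4][CH:5]=[C:8]1c1ccoc1` the five atoms stand in the order C6, N7, N4, C5, C8, and the ring closes from C8 back to C6. The acetyl group stays on C6, the furan ring on C8, and neither formal charge remains. Two bonds form, C6-C8 and N4-C5. C6-N7 drops to a single bond. C8-C5 is drawn triple in the alkyne and double in the ring, and N7-N4 is drawn double on both sides of the reaction. The carbonyl group on C6 is s-trans in the transition state, its oxygen on the side of its bond to C6 away from the double bond C6-N7.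

For the energies that come next, unless the sentence names something else, read every energy as electronic energy at B3LYP-D3(BJ)/def2-SVP in the gas phase and every barrier as measured from the complex of the two partners. For the bonds, the bond orders are of Wiberg's kind, in the IAO basis. The path has a single stage. The atoms to look at on the way are the two pairs that must join, C6 with C8 and N4 with C5. 1% of the way along the stretch of the path in which the bonds change, the electronic energy at B3LYP-D3(BJ)/def2-SVP in the gas phase lies 13.4 kcal/mol above the complex of the two partners; C6-C8 measures 2.68 Å (bond order 0.05), N4-C5 measures 2.50 Å (0.06). Where does the transition state lie? The transition state is reached at 35% of the stretch of the path in which the bonds change. How high does it stand? The calculation gives a 22.7 kcal/mol barrier in electronic energy above the complex of the two partners at B3LYP-D3(BJ)/def2-SVP in the gas phase. Beside it stands a 25.3 kcal/mol barrier in electronic energy above the complex of the two partners at ωB97M-V/def2-TZVP//B3LYP-D3(BJ)/def2-SVP in the gas phase. How far have the two forming bonds come there? The two forming bonds have made 29% of their change in bond order at the transition state, on average: by that measure (under 40% early, over 60% late) it is early; where it lies on the way, in per cent of the stretch, is another measure. At the transition state the same two pairs of atoms are the ones to look at, C6 with C8 and N4 with C5. 35% of the way along the stretch of the path in which the bonds change, the electronic energy at B3LYP-D3(BJ)/def2-SVP in the gas phase lies 22.7 kcal/mol above the complex of the two partners; C6-C8 measures 2.32 Å (bond order 0.29), N4-C5 measures 2.15 Å (0.33). The point at 35% of that stretch is not the path's end: its energy stands 63.7 kcal/mol above the minimum at the product end of the path. The step has a reaction energy of -41.0 kcal/mol in electronic energy between the minima at the two ends of the path at B3LYP-D3(BJ)/def2-SVP in the gas phase.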